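The bonds to be made and broken are read from the reaction as drawn: `C1CCC([c:4]2[n:11][n:3][cH:10][n:8][n:1]2)C1.CO[C:9]#[CH:6]>>CO[C:9]1=[CH:6][C@H:10]2[N:3]=[N:11][C@:4]1(C1CCCC1)[N:1]=[N:8]2`. The step drawn here, read from left to right, is a Diels-Alder reaction of an azine with an alkyne.

Two bonds are new on the product side, C10-C6 and C4-C9, and no pair of atoms bonded on the left stands apart on the right. The left side holds two molecules. The azine `[cH:10]1[n:3][n:11][c:4](C2CCCC2)[n:1][n:8]1` is a six-membered ring of four nitrogen atoms and two carbon atoms, running C4, N11, N3, C10, N8, N1, with the nitrogens in two adjacent pairs and C4 opposite C10. The alkyne `[CH:6]#[C:9]OC` is methoxyacetylene, with C9 and C6 joined by the triple bond. The new bond C4-C9 joins the ring carbon bearing the cyclopentyl group to the alkyne carbon bearing the methoxy group; the new bond C10-C6 joins two carbons that each bear a hydrogen.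

The right side holds one molecule, `CO[C:9]1=[CH:6][C@H:10]2[N:3]=[N:11][C@:4]1(C1CCCC1)[N:1]=[N:8]2`, a bicyclic compound with C4 and C10 as its bridgeheads. Three bridges of two atoms each connect them: C9 and C6, N11 and N3, N1 and N8. As drawn, C10-N8, C10-N3, N1-C4 and N11-C4 each drops to a single bond. N8-N1 and N3-N11 each rises to a double bond. C6-C9 drops from a triple to a double bond.

One set of geometries, optimised at B3LYP-D3(BJ)/def2-SVP, serves both levels; reaction energies are differences between the separate, relaxed molecules of the two sides; the comparison is of electronic energies in the gas phase. For this step the calculation gives a reaction energy of -45.8 kcal/mol at M06-2X/def2-TZVP and of -49.4 kcal/mol at ωB97M-V/def2-TZVP: a shift of -3.6 kcal/mol. Within the class, over 182 counted steps, shifts run from -4.0 kcal/mol to -2.2 kcal/mol in eight cases of ten, with a median of -3.1 kcal/mol; among those counted, this step lies inside that span. As to a further step of the class, the estimate of the reaction energy at ωB97M-V/def2-TZVP is the value at M06-2X/def2-TZVP less 3.1 kcal/mol, give or take 0.9 kcal/mol, as far as that span reaches from the median; the margin tells how well the one level can stand in for the other in this class, not how accurate either is. Applied to this step, the rule turns -45.8 kcal/mol into -48.9 kcal/mol (less 3.1 kcal/mol), against -49.4 kcal/mol at ωB97M-V/def2-TZVP, 0.5 kcal/mol away, inside the margin; if the 3.1 kcal/mol is left out, the gap comes to 3.6 kcal/mol.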